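Let us put both partners on the board and read what sits where. The first is `Cl[C:5]#[N+:8][O-:3]`: a chain of three reacting atoms, with C5 carrying a chlorine, N8 in the middle with a formal positive charge, and O3 at the end with a formal negative charge. The second is `COC(=O)[C:4](Br)=[CH2:6]`: an alkene in which C4 bears both a bromine and the methyl ester group, while C6 is a plain methylene end with nothing but hydrogens on it. The product is `COC(=O)[C@@:4]1(Br)[C:5](Cl)=[N:8][O:3][CH2:6]1`, a five-membered ring in which the bromine and the ester group still sit on C4 and the chlorine still sits on C5.

Now the bookkeeping of bonds. C5-C4 forms, joining the chlorine-bearing carbon to the carbon with bromine and ester. O3-C6 forms, joining the oxygen end to the methylene end. As drawn, C5-N8 goes from triple to double, and C4-C6 drops to a single bond. The formal charges on N8 and O3 are gone in the product.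

What is open? How many stages does the path have? Where on it does the transition state lie, and how long are the two new bonds there? How do C5-C4 and O3-C6 stand relative to one another at that point? And how high is the barrier?

We take the shape of the path as our start: the path runs in one stage. The reacting atoms form a ring of five atoms at the transition state, and the ester carbonyl group there is s-cis to the reacting C4-C6 double bond.

To walk along the path we need two conventions. In the calculation, by bond order is meant the Wiberg bond order in the IAO basis. And for the energies, what follows is electronic energy at B3LYP-D3(BJ)/def2-SVP in the gas phase wherever nothing else is named, with each barrier counted from the complex of the two partners.

We start near the reactant end and look at the two gaps that have to close, the one between the two carbons and the one between oxygen and the methylene carbon. In the calculation, 4% into the stretch of the path in which the bonds change, the electronic energy at B3LYP-D3(BJ)/def2-SVP in the gas phase stands at 5.7 kcal/mol above the complex of the two partners; C5-C4 is 2.63 Å long (bond order 0.05), O3-C6 is 2.47 Å long (0.08).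

Next we look for the top. As for its position, the transition state lies at 33% of the stretch of the path in which the bonds change. There we look at the same two distances and their bond orders: 33% into the stretch of the path in which the bonds change, the electronic energy at B3LYP-D3(BJ)/def2-SVP in the gas phase stands at 10.7 kcal/mol above the complex of the two partners; C5-C4 is 2.29 Å long (bond order 0.24), O3-C6 is 2.20 Å long (0.27).

How does that place the saddle point? Judged by how far the bond changes have come, the transition state is early. And the two new bonds relative to one another? O3-C6 and C5-C4 are about equally far along at the transition state.

That leaves the height of the climb. The path's own top corresponds to a barrier in electronic energy above the complex of the two partners at B3LYP-D3(BJ)/def2-SVP in the gas phase that comes to 10.7 kcal/mol. On the same geometries, the second level yields a barrier in electronic energy above the complex of the two partners at ωB97M-V/def2-TZVP//B3LYP-D3(BJ)/def2-SVP in the gas phase that comes to 13.3 kcal/mol.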